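`C1CC([c:7]2[n:11][n:3][cH:5][n:8][n:2]2)C1.C[CH:1]=[CH2:6]`

Two bonds have to be made, C5-C1 and C7-C6, and none has to be broken outright, in the step `C1CC([c:7]2[n:11][n:3][cH:5][n:8][n:2]2)C1.C[CH:1]=[CH2:6]>>C[C@@H:1]1[C@H:5]2[N:3]=[N:11][C@:7](C3CCC3)([N:2]=[N:8]2)[CH2:6]1`.

One molecule is a six-membered ring of four nitrogens and two carbons. C7 in that ring carries the cyclobutyl group and C5 carries a hydrogen. In the other molecule, C1 carries the methyl group and C6 is the methylene end. Among the bonds already present, C1-C6 drops to a single bond. So do C5-N8, C5-N3, N2-C7 and N11-C7 in the ring, while N8-N2 and N3-N11 each rise to a double bond.

As drawn, from left to right, this step is a Diels-Alder reaction of an azine with an alkene or allene.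

How high is the saddle point on the way to that product? And is there one answer, or does the answer depend on the kind of energy we ask for? The second question can wait until the plain number stands.

Unless something else is named, an energy here is an electronic energy at ωB97M-V/def2-TZVP on geometries from B3LYP-D3(BJ)/def2-SVP in the gas phase and a barrier is counted from the separated molecules. On that footing, the calculation finds a barrier of 12.4 kcal/mol above the separated molecules, in electronic energy at ωB97M-V/def2-TZVP//B3LYP-D3(BJ)/def2-SVP in the gas phase.

What happens to this number once the molecules are given their zero-point vibrations? The step then has a barrier of 14.5 kcal/mol above the separated molecules, in electronic energy with zero-point energy at ωB97M-V/def2-TZVP//B3LYP-D3(BJ)/def2-SVP in the gas phase.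

The next kind is enthalpy. The enthalpy of activation is the difference in enthalpy between the saddle point and the starting molecules, with zero-point and thermal energies counted in. For this step it comes out as a barrier of 13.4 kcal/mol above the separated molecules, in enthalpy at ωB97M-V/def2-TZVP//B3LYP-D3(BJ)/def2-SVP in the gas phase. On the geometry level alone, going from electronic energy to enthalpy at B3LYP-D3(BJ)/def2-SVP in the gas phase moves the barrier, counted from the separated molecules, by 1.0 kcal/mol: the two values count as about the same.

What does free energy make of the same saddle point? With every mode treated as harmonic, the step has a barrier of 28.2 kcal/mol above the separated molecules, in free energy (harmonic, 1 atm) at ωB97M-V/def2-TZVP//B3LYP-D3(BJ)/def2-SVP in the gas phase. On the geometry level alone, going from electronic energy to free energy (harmonic, 1 atm) at B3LYP-D3(BJ)/def2-SVP in the gas phase raises the barrier, counted from the separated molecules, by 15.8 kcal/mol.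

Does the treatment of the low modes change that answer? Treated after Grimme, they give a barrier of 28.1 kcal/mol above the separated molecules, in free energy (low modes after Grimme, 1 atm) at ωB97M-V/def2-TZVP//B3LYP-D3(BJ)/def2-SVP in the gas phase.

One choice remains, the standard state. The harmonic treatment now gives a barrier of 26.3 kcal/mol above the separated molecules, in free energy (harmonic, 1 M) at ωB97M-V/def2-TZVP//B3LYP-D3(BJ)/def2-SVP in the gas phase. The treatment after Grimme gives a barrier of 26.2 kcal/mol above the separated molecules, in free energy (low modes after Grimme, 1 M) at ωB97M-V/def2-TZVP//B3LYP-D3(BJ)/def2-SVP in the gas phase.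

Where does the step lead once the saddle point is passed?

The step has a -16.6 kcal/mol reaction energy between the minima at the two ends of the path, in electronic energy at B3LYP-D3(BJ)/def2-SVP in the gas phase.

It also has a -21.7 kcal/mol reaction energy between the minima at the two ends of the path, in electronic energy at ωB97M-V/def2-TZVP//B3LYP-D3(BJ)/def2-SVP in the gas phase.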